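The forecaster's first thought on seeing the structures went to the chain of six carbons in the step `F[C@@H:5]([CH2:6][CH:7]=[CH2:1])[C:8](c1ccccc1)=[CH2:2]>>F/[CH:5]=[C:8](\c1ccccc1)[CH2:2][CH2:1][CH:7]=[CH2:6]`. The step drawn here, read from left to right, is a Cope rearrangement. Read along the reactant, that chain runs through C1, C7, C6, C5, C8 and C2, with a double bond at each end, a fluorine atom on C5 and a phenyl group on C8. Across the step C1-C2 forms and C6-C5 breaks. C7-C6 and C5-C8 each rise to a double bond, whereas C1-C7 and C8-C2 each drop to a single bond.

The forecaster pictured the six atoms in a chair-shaped ring at the transition state. The two allyl halves should lie face to face, and both partial bonds should run roughly parallel. A phenyl group on the central carbon of one allyl half should stabilise the delocalised, radical-like character expected at the central atoms. The forecaster reasoned that this effect would lower the barrier relative to the bare diene. The forecaster mistakenly thought that the same effect should push the transition state toward looser bonding, with both partial bonds longer than in the parent case, although stabilising radical character at the central atoms is known to favour tighter bonding. The forecaster argued that the strong inductive pull and lone pairs of the fluorine would make the breaking bond easier to stretch. That bond should therefore be lengthened further at the transition state. The forecaster concluded that the barrier would lie below that of an unsubstituted chain. The breaking C6-C5 bond was expected to be the longer of the two partial bonds. The forecaster judged both bonds to be partly made and partly broken, so it expected a central transition state.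

The first question for the calculation is the height of the climb. For energies, unless the sentence names something else, read every energy as electronic energy at ωB97M-V/def2-TZVP on geometries from B3LYP-D3(BJ)/def2-SVP in the gas phase and every barrier as measured from the reactant at its lowest located minimum. Passing from the reactant to the saddle point costs a barrier of 39.4 kcal/mol at ωB97M-V/def2-TZVP//B3LYP-D3(BJ)/def2-SVP in the gas phase, in electronic energy, above the reactant at its lowest located minimum. The blind forecast of 29.0 kcal/mol for the barrier in electronic energy above the reactant at its lowest located minimum at ωB97M-V/def2-TZVP//B3LYP-D3(BJ)/def2-SVP in the gas phase turned out 10.4 kcal/mol too low. The comparison of the two ends of the step yields a 1.9 kcal/mol reaction energy at ωB97M-V/def2-TZVP//B3LYP-D3(BJ)/def2-SVP in the gas phase, in electronic energy, between the reactant and the product, each at its lowest located minimum. The saddle point itself carries a single imaginary frequency of 449i cm-1, and the path runs in one stage. At that point the reacting atoms form a ring of six atoms in the chair form.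

Next comes the geometry of the two bonds in question. For the forming bond, the path ends with C1-C2 measuring 1.54 Å at the product end of the path, and the saddle structure has C1-C2 measuring 1.81 Å at the transition state. The forecast of 2.05 Å for C1-C2 turned out 0.24 Å too long. For the breaking bond, the path starts from C6-C5 measuring 1.53 Å at the reactant end of the path, and the optimised structure has C6-C5 measuring 1.80 Å at the transition state. The forecast of 2.15 Å for C6-C5 turned out 0.35 Å too long. C1-C2 at the transition state, 1.81 Å, and C6-C5, 1.80 Å, are about the same. The imaginary mode involves both bonds: C1-C2 makes up 52% of the stretching of the two forming and breaking bonds in the imaginary mode, and C6-C5 makes up 48% of the stretching of the two forming and breaking bonds in the imaginary mode.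

For what follows, by bond order is meant the Wiberg bond order in the IAO basis, by charge the IAO charge, at B3LYP-D3(BJ)/def2-SVP. Around the ring, the forming and breaking bonds show a C1-C2 bond order of 0.66 at the transition state and a C6-C5 bond order of 0.66. On the side of the new double bonds the same structure has a C7-C6 bond order of 1.31 and a C5-C8 bond order of 1.23. On the side of the former double bonds stand a C1-C7 bond order of 1.32 and a C8-C2 bond order of 1.27. The joining end of the chain shows -0.29 e on C1 at the reactant end of the path and -0.24 e on C1 at the transition state. The other joining end shows -0.28 e on C2 at the reactant end of the path and -0.24 e on C2 at the transition state. One end of the breaking bond shows -0.25 e on C6 at the reactant end of the path and -0.26 e on C6 at the transition state. Its other end shows 0.19 e on C5 at the reactant end of the path and 0.18 e on C5 at the transition state.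

How far has each bond travelled along its change? C1-C2 has covered 67% of the way to its product bond order, and C6-C5 has covered 33% of the way to its product bond order. On average the two forming and breaking bonds stand at 50% of their change in bond order, alongside a synchronicity of 0.66 at the transition state. Set side by side, at the transition state, C1-C2 is further along than C6-C5, and along the path C6-C5 lags behind C1-C2. The blind forecast that the transition state would be central holds: the transition state is central.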